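The reaction is drawn as `N#Cc1ccc([C:8](=[O:9])/[CH:7]=[CH:4]\[O:2][SiH3:5])cc1>>N#Cc1ccc(/[C:8]([O:9][SiH3:5])=[CH:7]/[CH:4]=[O:2])cc1`. The forecaster thought at once of silicon sliding from O2 across the conjugated three-carbon bridge to O9. The step drawn here, read from left to right, is a 1,5-shift of a silyl group between the two oxygens of a silyl enol ether of a 1,3-dicarbonyl compound. In the reactant `N#Cc1ccc([C:8](=[O:9])/[CH:7]=[CH:4]\[O:2][SiH3:5])cc1`, Si5 is bonded to O2, O2 to C4, and C4 is double-bonded to C7. C7 is joined to the carbonyl carbon C8, which carries O9 and the cyanophenyl ring. In the product `N#Cc1ccc(/[C:8](=[CH:7]/[CH:4]=[O:2])[O:9][SiH3:5])cc1`, Si5 is bonded to O9, and C4 with O2 forms an aldehyde group. O9-Si5 forms and O2-Si5 breaks. C8-C7 rises to a double bond, and C4-O2 rises to a double bond. O9-C8 drops to a single bond, and C7-C4 drops to a single bond.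

The forecaster pictured O2, C4, C7, C8, O9 and Si5 as one closed cyclic arrangement. It pictured silicon bound to both oxygens at once, in a roughly trigonal bipyramidal coordination, and mistakenly put the two oxygens in the axial sites, though a ring this small must hold them cis to each other. It reasoned that silicon should accept such five-coordination readily. It reasoned that the pi system of the bridge should delocalize as the bonding shifted, and that the step should be much easier than a comparable carbon-to-carbon shift. The forecaster argued that the cyanophenyl group on C8 should withdraw electron density, and that O9 should be somewhat less nucleophilic toward silicon. It expected this to raise the barrier a little. The forecaster reasoned that losing the ketone conjugation and ending with a simple aldehyde should make the step roughly thermoneutral or slightly uphill. It concluded that the transition state should lie close to the midpoint of the path. The forecaster expected both partial bonds to silicon to be stretched relative to a normal single bond. It expected them to be nearly equal in length, with O2-Si5 marginally the longer. The forecaster inferred from all this one figure for the barrier and one for each of the two lengths.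

The height of the step comes next. Unless something else is named, an energy here is an electronic energy at ωB97M-V/def2-TZVP on geometries from B3LYP-D3(BJ)/def2-SVP in the gas phase, and a barrier is counted from the reactant at its lowest located minimum. For the passage of silicon between the two oxygens, the calculation gives a barrier of 6.1 kcal/mol in electronic energy above the reactant at its lowest located minimum at ωB97M-V/def2-TZVP//B3LYP-D3(BJ)/def2-SVP in the gas phase. The blind forecast of 19.0 kcal/mol for the barrier in electronic energy above the reactant at its lowest located minimum at ωB97M-V/def2-TZVP//B3LYP-D3(BJ)/def2-SVP in the gas phase was 12.9 kcal/mol too high. The balance of the step comes to a reaction energy of 1.2 kcal/mol in electronic energy between the separate, relaxed molecules of the two sides at ωB97M-V/def2-TZVP//B3LYP-D3(BJ)/def2-SVP in the gas phase. The path runs in one stage.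

The geometry of the silicon bridge is the next question. The bond that breaks starts from O2-Si5 at 1.72 Å at the reactant end of the path. The optimised structure then has O2-Si5 at 1.90 Å at the transition state. The forecast of 1.96 Å for O2-Si5 was 0.06 Å too long, which counts as a hit. The bond that forms ends at O9-Si5 at 1.73 Å at the product end of the path. The computed geometry of the transition state has O9-Si5 at 1.91 Å at the transition state. The forecast of 1.93 Å for O9-Si5 was 0.02 Å too long, which counts as a hit. O9-Si5 at the transition state, 1.91 Å, and O2-Si5, 1.90 Å, are about the same.

How far have the bonds come at this point? By bond order is meant the Wiberg bond order in the IAO basis, by charge the IAO charge, at B3LYP-D3(BJ)/def2-SVP. The two links to silicon carry a bond order of 0.46 for O9-Si5 at the transition state and a bond order of 0.47 for O2-Si5. The carbon chain between the oxygens shows a bond order of 1.32 for C8-C7 and a bond order of 1.39 for C7-C4. The two carbon-oxygen bonds show a bond order of 1.43 for C4-O2 and a bond order of 1.38 for O9-C8. The charges give a further view of the three atoms at the centre of the shift. The reactant end has O9 with a charge of -0.45 e at the reactant end of the path, and the transition state has O9 with a charge of -0.47 e at the transition state. The other oxygen appears as O2 with a charge of -0.51 e at the reactant end of the path, and then as O2 with a charge of -0.45 e at the transition state. Silicon itself appears as Si5 with a charge of 0.87 e at the reactant end of the path, and then as Si5 with a charge of 0.85 e at the transition state. O9-Si5 has covered 61% of the way to its product bond order, and O2-Si5 has covered 40% of the way to its product bond order. The two forming and breaking bonds have made 50% of their change in bond order on average. The blind forecast that the transition state would be central holds: this is a central transition state.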